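The bonds to be made and broken stand in `COc1ccccc1C[C:8]#[CH:2].C[S:4][OH:5]>>COc1ccccc1C[C:8](=[CH2:2])[S@@:4](C)=[O:5]`: C2-H5 and C8-S4 form, and O5-H5 breaks. C2-C8, drawn as a triple bond on the left, is drawn as a double bond on the right, and S4-O5 goes from a single bond to a double bond. As drawn, from left to right, this step is a syn addition of a sulfenic acid to an alkyne over five centres, giving the vinyl sulfoxide. Partner A is `[CH:2]#[C:8]Cc1ccccc1OC`, which bears C2 and C8, and partner B is `C[S:4][OH:5]`, which bears S4, O5 and H5. C2 is the terminal alkyne carbon and carries one hydrogen of its own. C8 carries the methylene group that links the triple bond to the benzene ring, and the methoxy group stands on the ring carbon next to the one bearing that methylene group. S4 carries a methyl group and O5, and O5 carries H5. H5 therefore moves from O5 to C2, and S4 attaches to C8, the other end of the triple bond.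

How long are the three bonds at the transition state? The optimised saddle point has a single imaginary frequency of 694i cm-1. Its geometry shows lengths of 1.48 Å for C2-H5 and 2.37 Å for C8-S4 and 1.14 Å for O5-H5 at the transition state. The path starts from O5-H5 measuring 0.98 Å at the reactant end of the path and ends with C2-H5 measuring 1.09 Å at the product end of the path and C8-S4 measuring 1.84 Å. By bond order is meant the Wiberg bond order in the IAO basis, by charge the IAO charge, at B3LYP-D3(BJ)/def2-SVP. How far has each bond come along the path? On this scale, C2-H5 has made 35% of its change in bond order at the transition state, O5-H5 has made 35% of its change in bond order, and C8-S4 has made 45% of its change in bond order. O5-H5 and C2-H5 are about equally far along at the transition state, and along the path O5-H5 and C2-H5 change together. The three forming and breaking bonds have made 38% of their change in bond order on average at the transition state, and this is an early transition state. The path has a single stage. Which bonds carry the motion across the saddle point? In the calculation, C2-H5 makes up 57% of the stretching of the three forming and breaking bonds in the imaginary mode, O5-H5 makes up 40% of the stretching of the three forming and breaking bonds in the imaginary mode, and C8-S4 makes up 3% of the stretching of the three forming and breaking bonds in the imaginary mode.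

Which partner gives electrons to the other? Partner B has given up 0.15 e of charge at the transition state, and partner A has taken up 0.15 e of charge at the transition state. The sulfur atom carries 0.33 e on S4 at the reactant end of the path and 0.62 e on S4 at the transition state. The terminal carbon carries -0.26 e on C2 at the reactant end of the path and -0.37 e on C2 at the transition state. For the frontier orbitals, the gap from the HOMO of partner A to the LUMO of partner B at B3LYP-D3(BJ)/def2-SVP, 6.0 eV, and the gap from the HOMO of partner B to the LUMO of partner A at B3LYP-D3(BJ)/def2-SVP, 5.9 eV, are about the same.

With the geometry and the charges in place, the energies come in: unless the sentence names something else, read every energy as electronic energy at ωB97M-V/def2-TZVP on geometries from B3LYP-D3(BJ)/def2-SVP in the gas phase and every barrier as measured from the separated molecules. How high is the barrier? The calculation arrives at an 11.2 kcal/mol barrier above the separated molecules, in electronic energy at ωB97M-V/def2-TZVP//B3LYP-D3(BJ)/def2-SVP in the gas phase. What does it cost to bend each partner into shape? The electronic distortion energy of partner B at B3LYP-D3(BJ)/def2-SVP in the gas phase, 16.3 kcal/mol, is smaller than that of partner A, 21.0 kcal/mol. The 21.0 kcal/mol of electronic energy to distort partner A, the 16.3 kcal/mol of electronic energy to distort partner B and the electronic interaction energy of -33.0 kcal/mol between them add up to the barrier of 4.3 kcal/mol in electronic energy above the separated molecules at B3LYP-D3(BJ)/def2-SVP in the gas phase. Where does the step end? The step closes with a reaction energy that comes to -32.1 kcal/mol between the separate, relaxed molecules of the two sides, in electronic energy at ωB97M-V/def2-TZVP//B3LYP-D3(BJ)/def2-SVP in the gas phase.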